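`Fc1cc(F)cc([CH2:3][OH:8])c1.C[N:5]=[CH2:6]>>Fc1cc(F)cc([CH:3]=[O:8])c1.C[NH:5][CH3:6]`

`C1CC1[CH2:3][OH:8].C[N:5]=[CH2:6]>>C1CC1[CH:3]=[O:8].C[NH:5][CH3:6]`

The two reactions drawn here belong to one class: read from left to right, each is an uncatalysed transfer of two hydrogens from an alcohol to an imine.

Same in the 3,5-difluorophenyl member and the cyclopropyl member: the imine partner `[CH2:6]=[N:5]C`, with a methyl group on N5 and a methylene end at C6, and a primary alcohol, whose carbon C3 carries H3 and whose oxygen O8 carries H8. The bond changes are shared as well. H3-C3 breaks and H3-C6 forms; O8-H8 breaks and H8-N5 forms. C3-O8 rises to a double bond, and C6-N5 drops to a single bond.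

The one thing changed is the group on C3, and it is bonded directly to that atom, a carbon that gives up H3. The alcohols are `OCc1cc(F)cc(F)c1` and `OCC1CC1`. The 3,5-difluorophenyl group is a benzene ring with fluorine on both positions meta to its point of attachment. The cyclopropyl group is a three-membered carbon ring.

Products: an aldehyde with C3 as its carbonyl carbon, `[O:8]=[CH:3]c1cc(F)cc(F)c1` for the 3,5-difluorophenyl member and `[O:8]=[CH:3]C1CC1` for the cyclopropyl member. Both also give dimethylamine, `C[NH:5][CH3:6]`, where C6 is now a methyl carbon bearing the former H3 and N5 bears the former H8.

The level B3LYP-D3(BJ)/def2-SVP and the gas phase apply to every barrier here; for either member a barrier is the height above the separated molecules; two barriers that lie 1.0 kcal/mol or less apart count as too close to call; one set of geometries, from B3LYP-D3(BJ)/def2-SVP, serves both kinds of energy, and the harmonic frequencies come from there too; the free energies are for 298.15 K, each molecule taken as an ideal gas at 1 atm; from two separated molecules a barrier in free energy also counts the free motion that is lost when the two move as one at the saddle point, which the electronic energy leaves out.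

The 3,5-difluorophenyl member's barrier stands at 15.4 kcal/mol and the cyclopropyl member's at 18.5 kcal/mol in electronic energy: the 3,5-difluorophenyl member has the lower barrier, by 3.1 kcal/mol.

In free energy one finds a barrier of 25.1 kcal/mol for the 3,5-difluorophenyl member and of 27.8 kcal/mol for the cyclopropyl member; the gap is 2.7 kcal/mol, and the lower barrier is the 3,5-difluorophenyl member's.

The barriers move by +9.7 kcal/mol for the 3,5-difluorophenyl member and by +9.3 kcal/mol for the cyclopropyl member between electronic energy and free energy; taken as the cyclopropyl member's barrier less the 3,5-difluorophenyl member's, the gap is +3.1 kcal/mol in electronic energy and +2.7 kcal/mol in free energy, a move of 0.4 kcal/mol.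

For the 192 pairs counted in this class, which 189 reactions make up, the sizes of the moves have these medians: 10.4 kcal/mol for a barrier, 0.4 kcal/mol for a gap; for eight of ten gaps the move is 1.0 kcal/mol or less; where the gap is called in electronic energy, in 103 pairs, the order holds in free energy in 88, turns in none and is too close to call in 15; this pair is among those counted.

Turning to a further pair of the class, the gap in electronic energy carries over to free energy as it is, within 1.0 kcal/mol in eight cases of ten; against a gap's 0.4 kcal/mol, a barrier's own median move is 10.4 kcal/mol: twice as much or more; how true the harmonic treatment is lies outside these numbers.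

This pair's own move of the gap, 0.4 kcal/mol, lies within the 1.0 kcal/mol that covers eight cases of ten; the 3,5-difluorophenyl member has the lower barrier in electronic energy and in free energy alike: the order holds.

How often such an estimate holds was counted on some computed cases of the class; for further cases it may hold less often.

B3LYP-D3(BJ)/def2-SVP puts the electronic barriers too low: on the same geometries ωB97M-V/def2-TZVP gives 26.2 kcal/mol for the 3,5-difluorophenyl member and 29.1 kcal/mol for the cyclopropyl member.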